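The question is which bonds have to be made and broken, and between which labelled atoms, in the step `CCC(=O)[N-:6][N+:4](C)=[CH2:8].c1cc([C:3]#[CH:7])co1>>CCC(=O)[N:6]1[N:4](C)[CH2:8][CH:7]=[C:3]1c1ccoc1`, and what the calculation makes of that step.

As drawn, from left to right, this step is a 1,3-dipolar cycloaddition of an azomethine imine to an alkyne.

C8-C7 and N6-C3 are the two bonds to be made: C8-C7 is a new carbon-carbon bond, and N6-C3 a new carbon-nitrogen bond. No pair of bonded atoms is parted outright. C8-N4 drops to a single bond, and C7-C3, a triple bond in the alkyne, is a double bond on the product side.

Two molecules stand on the left. The azomethine imine `[CH2:8]=[N+:4](C)[N-:6]C(=O)CC` has a three-atom chain N6, N4, C8. N6 carries a negative formal charge and the propanoyl group; N4 carries a positive formal charge and a methyl group; C8 is a methylene carbon with two hydrogens. The alkyne `[CH:7]#[C:3]c1ccoc1` has C7 as its terminal carbon, with one hydrogen, while C3 is bonded to a carbon of a furan ring, one that has no bond to the ring oxygen.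

One molecule stands on the right, `CCC(=O)[N:6]1[C:3](c2ccoc2)=[CH:7][CH2:8][N:4]1C`, and it has no formal charges. The new bonds join the ends of the three-atom chain to the alkyne carbons: the methylene carbon C8 to the hydrogen-bearing C7, and the acylated N6 to the furan-bearing C3. The five-membered ring runs N6, N4, C8, C7, C3 and back to N6.

Electronic energies in the gas phase are used throughout; each reaction energy is taken between the separate, relaxed molecules of the two sides; both levels are run on one set of geometries, from B3LYP-D3(BJ)/def2-SVP. At M06-2X/def2-TZVP this step's reaction energy is -58.7 kcal/mol; at ωB97M-V/def2-TZVP it is -62.0 kcal/mol: a shift of -3.3 kcal/mol. Among the 448 steps counted for this class, the shift has a median of -3.5 kcal/mol, eight of ten from -4.1 kcal/mol to -2.6 kcal/mol; this step, one of those counted, lies inside that span. With a further step of this class in hand, the estimate of the reaction energy at ωB97M-V/def2-TZVP is the value at M06-2X/def2-TZVP less 3.5 kcal/mol, allowing 0.9 kcal/mol, as far as that span reaches from the median; it is the shift's spread that the margin measures: how near either level comes to the true value is another matter. On this step: -58.7 kcal/mol less 3.5 kcal/mol gives -62.2 kcal/mol, where ωB97M-V/def2-TZVP gives -62.0 kcal/mol; the two values lie 0.2 kcal/mol apart, inside the margin; if the 3.5 kcal/mol is left out, the gap comes to 3.3 kcal/mol.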